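`C[C:5](C)=[C:3]=O.COC[C:4]#[C:8]C`

Two methyl groups sit on C5, and C3, its neighbour, carries an oxygen by a double bond and has a double bond to C5 as well. In the other partner, a methyl group sits on C8 and a methoxymethyl group on C4: a methylene links C4 to the ether oxygen, and a methyl group ends the chain at that oxygen. The reaction as drawn is `C[C:5](C)=[C:3]=O.COC[C:4]#[C:8]C>>COC[C:4]1=[C:8](C)[C:3](=O)[C:5]1(C)C`. The step drawn here, read from left to right, is a [2+2] cycloaddition of a ketene with an alkyne to a cyclobutenone.

What are the two molecules? The ketene `C[C:5](C)=[C:3]=O` is a chain of C5, C3 and oxygen joined by two adjacent double bonds, with no hydrogen on C5 or C3. The alkyne `C[C:8]#[C:4]COC` has its triple bond between C8 and C4. Neither of these two atoms bears a hydrogen, and the two ends of the triple bond carry different groups.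

Which new bonds appear? Two bonds form, and no bond breaks. C5-C4 forms between the dimethyl-bearing carbon of the ketene and the alkyne carbon with the methoxymethyl group. C3-C8 forms between the central ketene carbon and the alkyne carbon with the methyl group.

Which existing bonds change? C5-C3 drops to a single bond. C8-C4, a triple bond in the alkyne, is a double bond in the product. The oxygen stays on C3 by its double bond, and the ether chain keeps all its bonds.

What is new in the product? `COC[C:4]1=[C:8](C)[C:3](=O)[C:5]1(C)C` has a four-membered carbon ring of C3, C5, C4 and C8. C3 is now a ring ketone carbon, and C5 is a ring carbon bearing its two methyl groups.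

Electronic energies in the gas phase, barriers from the separated molecules; both levels on geometries from B3LYP-D3(BJ)/def2-SVP.

This step's barrier reads 16.5 kcal/mol at B3LYP-D3(BJ)/def2-SVP and 23.7 kcal/mol at ωB97M-V/def2-TZVP, a move by +7.2 kcal/mol. In its class, 51 steps computed alike, the same change comes to +6.7 kcal/mol in the median and to between +5.7 kcal/mol and +7.8 kcal/mol in eight of ten: this step lies inside that span. A next step of this class computed alike: its barrier at B3LYP-D3(BJ)/def2-SVP plus the class's median, give or take 1.1 kcal/mol, is what to expect at ωB97M-V/def2-TZVP: it held in eight of ten or more of these steps. This step's own sum, 23.2 kcal/mol, misses its barrier at ωB97M-V/def2-TZVP by 0.5 kcal/mol: within the allowance; without the median added the miss is 7.2 kcal/mol; this step is one of the 51 steps counted.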